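I read the drawing before anything else: `Clc1ccc(NC(=O)C(N[C@@H]2[C@@H](C[CH:6]CC2)NC(c2nc3c(CN(C)CC3)s2)=O)=O)nc1.O(C)C([CH:7]=[CH2:8])=O>>CN1CCc2c(C1)sc(C(N[C@H]1[C@H](CC[C@H:6](C1)[CH2:8][CH:7]C(OC)=O)NC(=O)C(=O)Nc1ccc(Cl)cn1)=O)n2`. C6 is a ring carbon with one hydrogen, drawn as a radical centre. Its two neighbours are ring methylene carbons. The two ring carbons that bear amide nitrogens lie beyond those neighbours. C8 is the methylene end of the methyl acrylate, and C7 carries the ester group.

In kind, the step is an addition of a carbon radical to an alkene that bears an acceptor group.

One bond forms: C6-C8. C8-C7 becomes a single bond. In the product, C7 is the radical centre, next to the ester group.

What should I make of that from the structures? The forecaster expected a polar match between the high singly occupied orbital on C6 and the low empty orbital of the alkene. It reasoned that this match, with attack at the open end of the alkene, would give an early transition state. An early transition state should keep the forming bond long. The forecaster also argued that contact between the substrate and the acrylate would have to loosen as the alkene approached C6. That loosening should add to the cost of the bare addition.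

So I ask two things. How long is C6-C8 at the saddle, and how large is the barrier?

I take the geometry now. The optimised saddle point has a C6-C8 separation of 2.30 Å in the transition state, beside C8-C7 measuring 1.35 Å in the transition structure.

The guess of 2.31 Å for C6-C8 ended up 0.01 Å too long.

I set the other two pictures next to it. The reactant side has C8-C7 of length 1.33 Å at the path's reactant end. The product side has C6-C8 measuring 1.54 Å at the product end, beside C8-C7 of length 1.48 Å in the path's last minimum.

Now the height.

The scale is gas-phase electronic energy, from the complex of the two partners.

OrbMol v2 (a neural network potential) supplied both geometries and energies.

I commit to the climb: this step costs a 10.2 kcal/mol barrier. The start is one located arrangement of the partners, in one conformer, which need not be the lowest.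

The blind forecast of 6.5 kcal/mol for the barrier proved 3.7 kcal/mol too low.

For the step as a whole I get a reaction energy of -21.1 kcal/mol, between the minima at either end. The potential imitates ωB97M-V with def2-TZVPD.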